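`CS[C:7](=[S:9])[O:1][C@:6]1(C(F)(F)F)CCC[CH2:8]1`

C6 is a ring carbon of a cyclopentane and carries two groups besides its ring neighbours: the trifluoromethyl group and the oxygen O1. Next to it in the ring stands C8, a methylene carbon that bears H8. O1 joins C6 to C7, and C7 carries a sulfur with a methyl group as well as the doubly bonded sulfur S9. The step as drawn is `CS[C:7](=[S:9])[O:1][C@:6]1(C(F)(F)F)CCC[CH2:8]1>>CS[C:7]([SH:9])=[O:1].FC(F)(F)[C:6]1=[CH:8]CCC1`. As drawn, from left to right, this step is a Chugaev elimination.

H8-S9 forms; H8-C8 and C6-O1 break. O1-C7 rises to a double bond, C7-S9 drops to a single bond and C8-C6 rises to a double bond. The products are a fragment in which C7 keeps both sulfurs and a cyclopentene with the trifluoromethyl group on C6. The reacting atoms S9, C7, O1, C6, C8 and H8 form a ring of six atoms at the transition state.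

From the structures one would expect the trifluoromethyl group on C6 to oppose any positive charge at that carbon. The forecaster reasoned that this would hold back the cleavage of C6-O1. It reasoned that the transfer of H8 to S9 should therefore lead. The same inductive pull should make H8 slightly more acidic and help it move onto S9. The forecaster pictured one concerted event through a single transition state. That transition state should lie roughly midway between reactant and product. The forecaster expected the trifluoromethyl group to raise the barrier a little over a simple tertiary analogue.

Now to the calculation. The setting, unless another is named: electronic energy, B3LYP-D3(BJ)/def2-SVP, the gas phase, with a barrier measured from the minimum at the reactant end of the path. Bond orders are Wiberg bond orders in the IAO basis and charges are IAO charges. Attention goes to H8, C8, S9 and the pair C6 and O1. 5% of the way along the stretch of the path in which the bonds change, the electronic energy at B3LYP-D3(BJ)/def2-SVP in the gas phase lies 13.2 kcal/mol above the minimum at the reactant end of the path; H8-S9 measures 2.23 Å (bond order 0.05), H8-C8 measures 1.09 Å (0.89), C6-O1 measures 1.60 Å (0.78).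

Where does the transition state lie? The transition state comes at 54% of the stretch of the path in which the bonds change. The blind forecast that the transition state would be central holds: the three forming and breaking bonds have made 46% of their change in bond order at the transition state, on average: by that measure (under 40% early, over 60% late) it is central; where it lies on the way, in per cent of the stretch, is another measure.

In which sequence do H8-S9 and C6-O1 change along the path? The blind forecast that H8-S9 would change before C6-O1 along the path has the numbers leaning against it: they put C6-O1 ahead, though not by enough on every measure for a firm call. Taken bond by bond, C6-O1 reaches half of its change at 41% of the stretch of the path in which the bonds change, H8-S9 reaches half of its change at 62% of that stretch, and H8-C8 reaches half of its change at 61% of that stretch.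

What shape does the path take? The blind forecast that the path would run in one stage holds: the path runs in one stage.

The three bonds H8-S9, H8-C8 and C6-O1 can now be read once more. 50% of the way along the stretch of the path in which the bonds change, the electronic energy at B3LYP-D3(BJ)/def2-SVP in the gas phase lies 29.0 kcal/mol above the minimum at the reactant end of the path; H8-S9 measures 1.86 Å (bond order 0.26), H8-C8 measures 1.20 Å (0.64), C6-O1 measures 2.06 Å (0.32). The point at 50% of that stretch is not the path's end: its energy stands 28.1 kcal/mol above the minimum at the product end of the path. Next comes a reaction energy of 0.9 kcal/mol in electronic energy between the minima at the two ends of the path at B3LYP-D3(BJ)/def2-SVP in the gas phase.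

How high is the climb? The calculation arrives at a barrier that comes to 36.1 kcal/mol in electronic energy above the minimum at the reactant end of the path at ωB97M-V/def2-TZVP//B3LYP-D3(BJ)/def2-SVP in the gas phase. Beside it stands a barrier that comes to 29.0 kcal/mol in electronic energy above the minimum at the reactant end of the path at B3LYP-D3(BJ)/def2-SVP in the gas phase. The blind forecast of 33.0 kcal/mol for the barrier in electronic energy above the minimum at the reactant end of the path at B3LYP-D3(BJ)/def2-SVP in the gas phase turned out 4.0 kcal/mol too high.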